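`c1cc(-[n:2]2[n:7][n:3][cH:9][n:8]2)co1`

A: Start with what sits on the ring. N2 carries the furan ring, C9 carries only a hydrogen, and N3, N7 and N8 carry nothing.

B: And the step itself?

A: As drawn, it is `c1cc(-[n:2]2[n:7][n:3][cH:9][n:8]2)co1>>c1cc([N-:2][N+:8]#[CH:9])co1.[N:3]#[N:7]`. The step drawn here, read from left to right, is a loss of dinitrogen from a 2-substituted tetrazole to a nitrile imine.

B: Which bonds go?

A: C9-N3 and N2-N7 break. N3 and N7 leave as dinitrogen, and N2, N8 and C9 stay behind in the nitrile imine.

B: What would one expect from those groups, with no calculation at hand?

A: The forecaster reasoned that the furan ring could spread the negative charge developing on N2. It expected that to help both the saddle point and the product somewhat. The forecaster thought that the lone hydrogen on C9 would give the carbon end no such help. It expected that to push both the barrier and the reaction energy up. It reasoned that rings of this kind would lose dinitrogen only on strong heating. The forecaster inferred a barrier to match.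

B: And the two ends of the step?

A: The forecaster expected the products to lie above the reactant in electronic energy. It reasoned that the entropy gain would not appear in that energy. It expected the reaction energy to stay under the barrier by a large margin.

B: How high is the climb, then?

A: Unless something else is named, an energy here is an electronic energy at ωB97M-V/def2-TZVP on geometries from B3LYP-D3(BJ)/def2-SVP in the gas phase and a barrier is counted from the reactant at its lowest located minimum. For this ring the calculation finds a barrier of 48.6 kcal/mol at ωB97M-V/def2-TZVP//B3LYP-D3(BJ)/def2-SVP in the gas phase, in electronic energy, above the reactant at its lowest located minimum. The blind forecast of 41.0 kcal/mol for the barrier in electronic energy above the reactant at its lowest located minimum at ωB97M-V/def2-TZVP//B3LYP-D3(BJ)/def2-SVP in the gas phase lies 7.6 kcal/mol under the calculated value.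

B: That is the bare electronic energy. What comes next?

A: With zero-point energy the step shows a barrier of 44.5 kcal/mol at ωB97M-V/def2-TZVP//B3LYP-D3(BJ)/def2-SVP in the gas phase, in electronic energy with zero-point energy, above the reactant at its lowest located minimum. Enthalpy comes next, with a barrier of 45.3 kcal/mol at ωB97M-V/def2-TZVP//B3LYP-D3(BJ)/def2-SVP in the gas phase, in enthalpy, above the reactant at its lowest located minimum.

B: And the free energy of activation?

A: It is the height that enters the exponential of the rate constant. The harmonic treatment gives a barrier of 43.5 kcal/mol at ωB97M-V/def2-TZVP//B3LYP-D3(BJ)/def2-SVP in the gas phase, in free energy (harmonic, 1 atm), above the reactant at its lowest located minimum. On the molar standard state the step has a barrier of 43.5 kcal/mol at ωB97M-V/def2-TZVP//B3LYP-D3(BJ)/def2-SVP in the gas phase, in free energy (harmonic, 1 M), above the reactant at its lowest located minimum.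

B: And the low modes?

A: Grimme's treatment yields a barrier of 43.8 kcal/mol at ωB97M-V/def2-TZVP//B3LYP-D3(BJ)/def2-SVP in the gas phase, in free energy (low modes after Grimme, 1 atm), above the reactant at its lowest located minimum. On the molar standard state it yields a barrier of 43.8 kcal/mol at ωB97M-V/def2-TZVP//B3LYP-D3(BJ)/def2-SVP in the gas phase, in free energy (low modes after Grimme, 1 M), above the reactant at its lowest located minimum.

B: Where does the step lead?

A: The path shows a 21.2 kcal/mol reaction energy at ωB97M-V/def2-TZVP//B3LYP-D3(BJ)/def2-SVP in the gas phase, in electronic energy, between the minima at the two ends of the path. The geometry method shows a 19.8 kcal/mol reaction energy at B3LYP-D3(BJ)/def2-SVP in the gas phase, in electronic energy, between the minima at the two ends of the path. The step carries a 22.3 kcal/mol reaction energy at ωB97M-V/def2-TZVP//B3LYP-D3(BJ)/def2-SVP in the gas phase, in electronic energy, between the separate, relaxed molecules of the two sides. The blind forecast of 15.0 kcal/mol for the reaction energy in electronic energy between the separate, relaxed molecules of the two sides at ωB97M-V/def2-TZVP//B3LYP-D3(BJ)/def2-SVP in the gas phase lies 7.3 kcal/mol under the calculated value.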